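One group differs between the two reactions, and that's the whole change: the alkene `[CH2:4]=[CH:3]COC` has methoxymethyl on C3, the alkene `[CH2:4]=[CH:3]C1CC1` has cyclopropyl on C3. Everything else stays put. The other molecule is `CC(C)/[CH:5]=[S+:1]/[O-:2]` in both, with S1 bonded to C5 and to O2, and an isopropyl group on C5. Drawn out, the methoxymethyl reaction is `CC(C)/[CH:5]=[S+:1]/[O-:2].COC[CH:3]=[CH2:4]>>COC[C@@H:3]1[O:2][S:1][C@H:5](C(C)C)[CH2:4]1`, and the cyclopropyl one is `CC(C)/[CH:5]=[S+:1]/[O-:2].C1CC1[CH:3]=[CH2:4]>>CC(C)[C@@H:5]1[S:1][O:2][C@H:3](C2CC2)[CH2:4]1`.

Reading the drawings: C5-C4 forms and O2-C3 forms, C5-S1 drops to a single bond, C4-C3 drops to a single bond, and the new ring, C3, O2, S1, C5, C4, has five atoms. The varied group sits directly on C3, an atom that gains a bond. C4, next door, carries nothing but hydrogens. In methoxymethyl the ether oxygen stands one carbon out from C3; in cyclopropyl a ring carbon is bonded straight to C3.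

Open questions. What does swapping that group do to the barrier? Does O2-C3, the bond at the site of the swap, stand any differently at the transition state? And C5-C4, one atom along?

Energies now: unless something else is named, an energy here is an electronic energy at ωB97M-V/def2-TZVP on geometries from B3LYP-D3(BJ)/def2-SVP in the gas phase and a barrier is counted from the separated molecules. Between the two alkenes, the calculation finds that going from the cyclopropyl member to the methoxymethyl member lowers the barrier in electronic energy above the separated molecules at ωB97M-V/def2-TZVP//B3LYP-D3(BJ)/def2-SVP in the gas phase by 1.3 kcal/mol, from 20.1 kcal/mol to 18.8 kcal/mol.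

Next, the two transition states, one at a time. The cyclopropyl one is endo, its reacting atoms forming a ring of five atoms; the methoxymethyl one is endo, again with a ring of five reacting atoms.

A note for tracking the bonds: the bond orders are of Wiberg's kind, in the IAO basis, at B3LYP-D3(BJ)/def2-SVP. The group sits on C3. The bond to ask about is O2-C3, set against C5-C4. How do the two stand in each member? At the transition state of the cyclopropyl member, O2-C3 is less advanced than C5-C4. And C5-C4 is further along than O2-C3 at the transition state of the methoxymethyl member. Where on the path do these structures sit? In the calculation, the transition state is early in both members. Distances and bond progress, side by side: the two members are about the same in the C5-C4 distance, the O2-C3 distance, the share of its change in bond order that C5-C4 has made and the share of its change in bond order that O2-C3 has made, all at the transition state.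

Where does the step end? Comparing the two products with their starting molecules, the reaction energy in electronic energy between the separate, relaxed molecules of the two sides at ωB97M-V/def2-TZVP//B3LYP-D3(BJ)/def2-SVP in the gas phase for the cyclopropyl member, -37.3 kcal/mol, and that for the methoxymethyl member, -37.9 kcal/mol, are about the same.

Last, the two barriers once more: the barrier in electronic energy above the separated molecules at B3LYP-D3(BJ)/def2-SVP in the gas phase for the cyclopropyl member, 8.1 kcal/mol, and that for the methoxymethyl member, 7.5 kcal/mol, are about the same.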